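Start with me at the reactant end of the path, before any bond has started to change. Here is the reaction as drawn: `Fc1c(F)c(F)c([C:8]#[N+:4][CH2-:6])c(F)c1F.CCC[C:9]#[N:7]>>CCC[C:9]1=[N:7][CH2:6][N:4]=[C:8]1c1c(F)c(F)c(F)c(F)c1F`. As drawn, from left to right, this step is a 1,3-dipolar cycloaddition of a nitrile ylide to a cyano group.

Take the left-hand molecule. You see a ring of six carbons carrying five fluorines, and the sixth ring carbon is bonded to C8. C8 is triple-bonded to N4, N4 is bonded to C6, and C6 is a methylene end. Formally, N4 carries the positive charge and C6 the negative one.

Take the second molecule. A propyl chain stands on C9, and C9 is triple-bonded to N7: that is the cyano group of the class name.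

Now look across the arrow. The product as drawn holds a five-membered ring and carries no formal charges. Walk round that ring and you pass C8, C9, N7, C6 and N4. C8 still bears the fluorinated ring, and C9 still bears the propyl chain.

Two bonds form, C8-C9 and C6-N7. C8-C9 ties the carbon that bears the fluorinated ring to the carbon of the cyano group, and C6-N7 ties the methylene end to the nitrogen of the cyano group. C9-N7 and C8-N4 are each drawn triple on the left of the arrow and double on the right.

You need two conventions before any number. What follows is electronic energy at B3LYP-D3(BJ)/def2-SVP in the gas phase, with each barrier counted from the complex of the two partners, wherever nothing else is named. The bond orders are of Wiberg's kind, in the IAO basis.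

Now follow the path. How high does it climb? The calculation gives a 12.3 kcal/mol barrier in electronic energy above the complex of the two partners at B3LYP-D3(BJ)/def2-SVP in the gas phase. Right beside it stands a 13.6 kcal/mol barrier in electronic energy above the complex of the two partners at ωB97M-V/def2-TZVP//B3LYP-D3(BJ)/def2-SVP in the gas phase.

Where does the transition state lie? 38% of the stretch of the path in which the bonds change lies before the transition state. How far have the two forming bonds come at that point? At the transition state the two forming bonds stand, on average, at 25% of their change in bond order; under 40% counts as early and over 60% as late, so it is early; the per cent of the stretch measures something else, the place on the way. The path runs in one stage.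

Go on along the path and keep your eye on C8-C9 and C6-N7. 50% of the way along the stretch of the path in which the bonds change, the electronic energy at B3LYP-D3(BJ)/def2-SVP in the gas phase lies 10.1 kcal/mol above the complex of the two partners; C8-C9 measures 2.16 Å (bond order 0.42), C6-N7 measures 2.10 Å (0.42). Now read the same two bonds, C8-C9 and C6-N7, once more. 99% of the way along that stretch, the energy lies at -37.0 kcal/mol; C8-C9 measures 1.65 Å (bond order 0.94), C6-N7 measures 1.46 Å (1.01).

The path goes on beyond the point at 99% of that stretch: the energy there is still 15.1 kcal/mol above the minimum at the product end of the path. The step carries a reaction energy of -52.1 kcal/mol in electronic energy between the minima at the two ends of the path at B3LYP-D3(BJ)/def2-SVP in the gas phase.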